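What is the barrier for this ring to lose sulfur dioxide, and which of the many numbers should I quote?

Start with the ring as drawn, `COC[C:7]1=[C:1](C)[CH2:9][S@@:8](=O)[O:3][CH2:4]1`. It has six atoms. C1 carries a methyl group, C7 carries a methoxymethyl group, and the ring's double bond joins the two. C9 is a methylene between C1 and S8, and C4 is a methylene between C7 and O3. S8 also bears a second oxygen outside the ring. The whole step reads `COC[C:7]1=[C:1](C)[CH2:9][S@@:8](=O)[O:3][CH2:4]1>>COC[C:7]([C:1](C)=[CH2:9])=[CH2:4].O=[S:8]=[O:3]`.

C9-S8 and C4-O3 break. C1-C7 drops to a single bond, while C9-C1 and C7-C4 rise to double bonds. O3-S8 rises to a double bond as well.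

As drawn, from left to right, this step is a retro-hetero-Diels-Alder loss of sulfur dioxide from a sultine to a diene.

From the structures alone, the forecaster reasoned that the long sulfur bonds weakened the ring. It reasoned that the diene would gain conjugation. The forecaster inferred that mild warming should carry a sultine over the barrier. The forecaster expected the reaction to be uphill in electronic energy. It argued that the weak carbon-sulfur bond would limit that cost.

Now we need terms for the numbers. Here the level is ωB97M-V/def2-TZVP//B3LYP-D3(BJ)/def2-SVP in the gas phase, energies are told in electronic energy and a barrier is measured from the reactant at its lowest located minimum, save where something else is named. The calculation gives a barrier that comes to 23.5 kcal/mol above the reactant at its lowest located minimum, in electronic energy at ωB97M-V/def2-TZVP//B3LYP-D3(BJ)/def2-SVP in the gas phase. The blind forecast of 23.0 kcal/mol for the barrier in electronic energy above the reactant at its lowest located minimum at ωB97M-V/def2-TZVP//B3LYP-D3(BJ)/def2-SVP in the gas phase came out 0.5 kcal/mol too low, which counts as a hit.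

Keep the same saddle point and change the kind of energy. Next in line comes a barrier that comes to 21.7 kcal/mol above the reactant at its lowest located minimum, in electronic energy with zero-point energy at ωB97M-V/def2-TZVP//B3LYP-D3(BJ)/def2-SVP in the gas phase. The enthalpy brings a barrier that comes to 21.8 kcal/mol above the reactant at its lowest located minimum, in enthalpy at ωB97M-V/def2-TZVP//B3LYP-D3(BJ)/def2-SVP in the gas phase.

The free energy of activation is the free-energy difference between the saddle point and the reactant, the quantity that enters a rate through transition-state theory. The harmonic treatment gives a barrier that comes to 21.5 kcal/mol above the reactant at its lowest located minimum, in free energy (harmonic, 1 atm) at ωB97M-V/def2-TZVP//B3LYP-D3(BJ)/def2-SVP in the gas phase. Grimme's treatment of the low modes gives a barrier that comes to 21.6 kcal/mol above the reactant at its lowest located minimum, in free energy (low modes after Grimme, 1 atm) at ωB97M-V/def2-TZVP//B3LYP-D3(BJ)/def2-SVP in the gas phase. A change of standard state brings a barrier that comes to 21.5 kcal/mol above the reactant at its lowest located minimum, in free energy (harmonic, 1 M) at ωB97M-V/def2-TZVP//B3LYP-D3(BJ)/def2-SVP in the gas phase, and with Grimme's treatment a barrier that comes to 21.6 kcal/mol above the reactant at its lowest located minimum, in free energy (low modes after Grimme, 1 M) at ωB97M-V/def2-TZVP//B3LYP-D3(BJ)/def2-SVP in the gas phase.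

Now keep the geometries and change the method. With the saddle point and the minima on both sides kept as optimised at B3LYP-D3(BJ)/def2-SVP, the barrier in electronic energy above the reactant at its lowest located minimum in the gas phase comes to 20.1 kcal/mol at B3LYP-D3(BJ)/def2-SVP, 25.3 kcal/mol at PBE0-D3(BJ)/def2-SVP, 24.4 kcal/mol at ωB97X-D/6-311+G(d,p) and 23.5 kcal/mol at ωB97M-V/def2-TZVP. Taken against the geometry's own method, from B3LYP-D3(BJ)/def2-SVP to PBE0-D3(BJ)/def2-SVP//B3LYP-D3(BJ)/def2-SVP the barrier, counted from the reactant at its lowest located minimum, rises by 5.2 kcal/mol; both barriers are in electronic energy in the gas phase. In the same way, from B3LYP-D3(BJ)/def2-SVP to ωB97X-D/6-311+G(d,p)//B3LYP-D3(BJ)/def2-SVP the barrier, counted from the reactant at its lowest located minimum, rises by 4.3 kcal/mol; both barriers are in electronic energy in the gas phase.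

A continuum solvent comes last. At B3LYP-D3(BJ)/def2-SVP, in electronic energy, a conductor-like polarizable continuum model of acetonitrile in place of the gas phase moves the barrier, counted from the reactant at its lowest located minimum, by 0.7 kcal/mol: the two values count as about the same. Next, at B3LYP-D3(BJ)/def2-SVP, in electronic energy, the SMD (solvation model based on density) continuum model of acetonitrile in place of the gas phase moves the barrier, counted from the reactant at its lowest located minimum, by 0.1 kcal/mol: the two values count as about the same. For the other solvent, at B3LYP-D3(BJ)/def2-SVP, in electronic energy, a conductor-like polarizable continuum model of toluene in place of the gas phase moves the barrier, counted from the reactant at its lowest located minimum, by 0.3 kcal/mol: the two values count as about the same. Lastly, at B3LYP-D3(BJ)/def2-SVP, in electronic energy, the SMD (solvation model based on density) continuum model of toluene in place of the gas phase moves the barrier, counted from the reactant at its lowest located minimum, by 0.2 kcal/mol: the two values count as about the same.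

That leaves the place where the step ends. The path closes on a 6.8 kcal/mol reaction energy between the minima at the two ends of the path, in electronic energy at B3LYP-D3(BJ)/def2-SVP in the gas phase. The same path shows a 4.2 kcal/mol reaction energy between the minima at the two ends of the path, in electronic energy at ωB97M-V/def2-TZVP//B3LYP-D3(BJ)/def2-SVP in the gas phase. The step also carries a 10.0 kcal/mol reaction energy between the separate, relaxed molecules of the two sides, in electronic energy at ωB97M-V/def2-TZVP//B3LYP-D3(BJ)/def2-SVP in the gas phase. The blind forecast of 7.0 kcal/mol for the reaction energy in electronic energy between the separate, relaxed molecules of the two sides at ωB97M-V/def2-TZVP//B3LYP-D3(BJ)/def2-SVP in the gas phase came out 3.0 kcal/mol too low.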